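`[H]/N=C(\C)[CH:6](C)[N+:8]#[C-:5]`

C6-C5 has to form and C6-N8 has to break in the reaction `[H]/N=C(\C)[CH:6](C)[N+:8]#[C-:5]>>[H]/N=C(\C)[CH:6](C)[C:5]#[N:8]`. The steps of one class all share one pattern of changing bonds between the same elements; in this step a carbon-carbon bond forms and a carbon-nitrogen bond breaks; the members are steps that start from one molecule, taken from a public data set and computed anew. The sorting looks at the changing bonds and at which of them share an atom, at nothing beyond in the molecule; the members hold up to 10 non-hydrogen atoms.

The starting molecule is an open chain with no ring. Its reacting carbon is C6, which holds four neighbours: one hydrogen, one methyl group, the nitrogen N8 and the carbon of an imine. That imine carbon bears a second methyl group and is double-bonded to a nitrogen carrying one hydrogen. N8 and C5 make up an isocyano group, so the molecule is an isocyanide. N8 is joined to C6, is triple-bonded to C5 and has the formal plus charge. C5 is the terminal atom, with the formal minus charge and no other neighbour. In the reactant, C6 and C5 are linked through N8. The two changing bonds share C6: C6-N8 breaks and C6-C5 forms. Reactant and product are isomers. The new bond in the product is C6-C5: C6 now bears a cyano group through its carbon, C5 stands between C6 and N8, N8 is the terminal atom of a nitrile, and both formal charges are gone.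

On geometries from B3LYP-D3(BJ)/def2-SVP throughout: electronic energies in the gas phase, with barriers from the minimum at the reactant end of the path. -4.6 kcal/mol: by so much this step's barrier moves from B3LYP-D3(BJ)/def2-SVP, 44.6 kcal/mol, to ωB97M-V/def2-TZVP, 40.0 kcal/mol. Its class, 155 steps computed alike, has a median of +0.3 kcal/mol for that change, with eight of ten from -5.1 kcal/mol to +6.3 kcal/mol: this step lies inside that span. The class's median move is small, +0.3 kcal/mol, so it is the allowance that counts; take the barrier at B3LYP-D3(BJ)/def2-SVP of a next step computed alike and add the median of its class; the barrier at ωB97M-V/def2-TZVP should lie within 6.0 kcal/mol of that: it held in eight of ten or more of these steps. Taken as it is, this step's barrier at B3LYP-D3(BJ)/def2-SVP misses the one at ωB97M-V/def2-TZVP by 4.6 kcal/mol; once the median is added the distance is 4.9 kcal/mol (the sum: 44.9 kcal/mol): within the allowance; here the barrier at B3LYP-D3(BJ)/def2-SVP taken as it is lies nearer than the sum. This step belongs to the 155 steps counted.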